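The question is which bonds change between which atoms in `O=c1o[cH:6][cH:1][cH:3][c:8]1Cl.CC(C)(C)[C:2]#[CH:5]>>CC(C)(C)[C:2]1=[CH:5][C@@H:6]2OC(=O)[C@@:8]1(Cl)[CH:3]=[CH:1]2`, and what barrier the calculation gives for that step.

In the pyrone `O=c1o[cH:6][cH:1][cH:3][c:8]1Cl`, the chlorine sits on C8, which is also bonded to the carbonyl carbon of the ring. C6 carries a hydrogen and is bonded to the ring oxygen, and C1 and C3 each carry a hydrogen. In the alkyne `CC(C)(C)[C:2]#[CH:5]`, C2 carries the tert-butyl group and the terminal carbon C5 carries a hydrogen. As drawn, from left to right, this step is a Diels-Alder reaction of a 2-pyrone with an alkyne.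

The pyrone ring has six members: C8, C3, C1, C6, the ring oxygen and the carbonyl carbon. Written with localised bonds, it holds the double bonds C8-C3 and C1-C6, with the single bond C3-C1 between them. Two bonds form. C8-C2 forms between the carbon bearing the chlorine and the alkyne carbon bearing the tert-butyl group. C6-C5 forms between the carbon attached to the ring oxygen and the terminal alkyne carbon. In the same step C8-C3 drops to a single bond, C1-C6 drops to a single bond, C3-C1 rises to a double bond, and the triple bond C2-C5 becomes a double bond. No bond breaks as drawn.

The product `CC(C)(C)[C:2]1=[CH:5][C@H:6]2[CH:1]=[CH:3][C@:8]1(Cl)C(=O)O2` has a new six-membered carbon ring made of C8, C2, C5, C6, C1 and C3, and the ring oxygen and the carbonyl carbon now form a bridge from C6 to C8. C8 now bears the chlorine, the carbonyl carbon, C3 and C2. C6 bears a hydrogen, the ring oxygen, C1 and C5.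

Gas phase, electronic energies, barriers from the separated molecules; the geometries come from B3LYP-D3(BJ)/def2-SVP. Between B3LYP/def2-SVP and B3LYP-D3(BJ)/def2-SVP this step's barrier moves by -10.8 kcal/mol: from 28.4 kcal/mol to 17.6 kcal/mol. Of its class 30 steps are computed alike: for them that move has a median of -10.4 kcal/mol, and eight of ten lie between -11.1 kcal/mol and -9.5 kcal/mol: this step lies inside that span. In eight of ten or more of these steps the class's median, added to the barrier at B3LYP/def2-SVP, gave the barrier at B3LYP-D3(BJ)/def2-SVP to within 0.9 kcal/mol: on a next step of the class computed alike allow for that much. For this step too the sum came within the allowance: 18.0 kcal/mol, 0.4 kcal/mol from its barrier at B3LYP-D3(BJ)/def2-SVP; taken as it is, the barrier at B3LYP/def2-SVP misses that at B3LYP-D3(BJ)/def2-SVP by 10.8 kcal/mol; this step is one of the 30 steps counted.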